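The first thought on seeing these structures concerns one molecule that splits into two: `O=C[CH2:5][C@H:7](C(F)(F)F)[O:1][CH:9]=[O:2]>>O=C/[CH:5]=[CH:7]\C(F)(F)F.[O:1]=[CH:9][OH:2]`. As drawn, from left to right, this step is an ester pyrolysis (syn elimination of an acid from a carboxylic or carbonic ester). The forecaster pictured one cyclic motion in which O2 would take H5 from C5 and C7-O1 would break. The forecaster reasoned that H5 would be somewhat acidic next to the aldehyde group. The transfer of H5 to O2 should therefore be eased. The double bond between C5 and C7 should also come into conjugation with the aldehyde, which should lower the cost of the step. The forecaster thought that the trifluoromethyl group on C7 would work the other way. It reasoned that C7 should carry some positive character as its bond to oxygen broke, and that the strongly withdrawing group should make this unfavourable. The forecaster concluded that the barrier should lie somewhat below that of a plain alkyl ester. For the geometry the forecaster expected a clear stretch of C7-O1 and an extended H5-C5. It pictured H5 roughly midway between C5 and O2. The forecaster judged that the two bonds to the heavy atoms would be broken to a like degree. It concluded that the transition state would be central, neither early nor late.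

The setting, unless another is named: electronic energy, ωB97M-V/def2-TZVP//B3LYP-D3(BJ)/def2-SVP, the gas phase, with a barrier measured from the reactant at its lowest located minimum. The step as a whole carries a 20.0 kcal/mol reaction energy in electronic energy between the separate, relaxed molecules of the two sides at ωB97M-V/def2-TZVP//B3LYP-D3(BJ)/def2-SVP in the gas phase. For the climb to the transition state the calculation finds a barrier that comes to 50.8 kcal/mol in electronic energy above the reactant at its lowest located minimum at ωB97M-V/def2-TZVP//B3LYP-D3(BJ)/def2-SVP in the gas phase. The blind forecast of 43.0 kcal/mol for the barrier in electronic energy above the reactant at its lowest located minimum at ωB97M-V/def2-TZVP//B3LYP-D3(BJ)/def2-SVP in the gas phase proved 7.8 kcal/mol too low.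

The optimised structure is a true saddle point, with a single imaginary frequency of 1344i cm-1. The reacting atoms form a ring of six atoms there, and the aldehyde carbonyl group is s-trans to the forming C5-C7 double bond. The ring holds an angle H5-C5-C7-O1 of -5° at the transition state. Now the bond to the departing hydrogen: the path opens with H5-C5 at 1.10 Å at the reactant end of the path and passes through H5-C5 at 1.46 Å at the transition state. The forecast of 1.35 Å for H5-C5 proved 0.11 Å too short. The bond to the departing oxygen runs from C7-O1 at 1.43 Å at the reactant end of the path to C7-O1 at 1.78 Å at the transition state. The forecast of 2.05 Å for C7-O1 proved 0.27 Å too long. The new bond to hydrogen stands as H5-O2 at 1.18 Å, and the path ends with H5-O2 at 0.98 Å at the product end of the path.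

What moves in the imaginary mode? Of the stretching of the three forming and breaking bonds in the imaginary mode, H5-C5 makes up 52%. Of the stretching of the three forming and breaking bonds in the imaginary mode, H5-O2 makes up 47%. Of the stretching of the three forming and breaking bonds in the imaginary mode, C7-O1 makes up 2%.

How far have the bonds come? The charges are IAO charges and the bond orders are of Wiberg's kind, in the IAO basis, at B3LYP-D3(BJ)/def2-SVP. The ring at the transition state contains H5-C5 with a bond order of 0.34 at the transition state, H5-O2 with a bond order of 0.47 and C7-O1 with a bond order of 0.51. Its remaining links are C5-C7 with a bond order of 1.25, O1-C9 with a bond order of 1.45 and C9-O2 with a bond order of 1.46. H5-C5 has made 64% of its change in bond order, and H5-O2 has made 60% of its change in bond order. C7-O1 has made 44% of its change in bond order. H5-C5 is further along than C7-O1 at the transition state. By bond order, these bonds are thus broken less evenly than the forecaster expected. The three forming and breaking bonds have made 56% of their change in bond order on average at the transition state, and the structure has a synchronicity of 0.90 at the transition state. The blind forecast that the transition state would be central holds: the saddle point is central.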